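Let us begin with what sits on the reacting atoms in the drawing. We have `[CH:2]#[N+:8][CH2-:4]`, a short chain: C2 at one end carries one hydrogen and is triple-bonded to N8, N8 carries the formal positive charge, and C4 at the other end is a methylene carbon with the formal negative charge. Beside it we write `O=C/[CH:3]=[CH:9]/C(F)(F)F`. Its alkene carbons are C3 and C9. C3 carries the aldehyde group directly, C9 carries the trifluoromethyl group directly, and each of them keeps one hydrogen.

The two ends of the chain can meet the two ends of the alkene in two ways, and both ways close a ring through C2, N8 and C4. Those are our two paths, and they start from the same two molecules. On path 2, C2-C9 forms and C4-C3 forms: `[CH:2]#[N+:8][CH2-:4].O=C/[CH:3]=[CH:9]/C(F)(F)F>>O=C[C@H:3]1[CH2:4][N:8]=[CH:2][C@@H:9]1C(F)(F)F`. On path 1, C2-C3 forms and C4-C9 forms: `[CH:2]#[N+:8][CH2-:4].O=C/[CH:3]=[CH:9]/C(F)(F)F>>O=C[C@@H:3]1[CH:2]=[N:8][CH2:4][C@H:9]1C(F)(F)F`. On both paths C9-C3 drops to a single bond, and C2-N8 drops from a triple to a double bond. The products as drawn are `O=C[C@H:3]1[CH2:4][N:8]=[CH:2][C@@H:9]1C(F)(F)F` and `O=C[C@@H:3]1[CH:2]=[N:8][CH2:4][C@H:9]1C(F)(F)F`. Each is a five-membered ring with one ring nitrogen, and each has the aldehyde and trifluoromethyl groups on neighbouring ring carbons. The difference lies in the neighbours. On path 2 the methylene carbon C4 ends up bonded to the aldehyde-bearing C3, and C2 ends up bonded to the trifluoromethyl-bearing C9. On path 1 the pairing is the reverse.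

What would a forecaster make of these two pairings from the structures alone? The forecaster reasoned that C4 would be the nucleophilic end of the chain, which is probably mistaken, since in such a nitrile ylide that end is usually the nitrile carbon, C2. It reasoned that the dipole would donate into the alkene. The forecaster judged that C9 would be the more electrophilic alkene carbon, since the aldehyde should drain density from the carbon remote from it and the trifluoromethyl group should pull on that same carbon. It thought that the carbonyl beside C3 would stabilise a developing negative charge there. The forecaster expected that path 1 would have the lower barrier, since C4 would meet C9 and C2 would meet C3. On the forecaster's premise about C4, path 2 should fight the polarisation of both partners, with the supposedly nucleophilic methylene sent to the carbon beside the carbonyl.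

What follows is electronic energy at ωB97M-V/def2-TZVP on geometries from B3LYP-D3(BJ)/def2-SVP in the gas phase wherever nothing else is named, with each barrier counted from the separated molecules. The blind forecast that path 1 would have the lower barrier does not hold: the barrier in electronic energy above the separated molecules at ωB97M-V/def2-TZVP//B3LYP-D3(BJ)/def2-SVP in the gas phase on path 2, -3.4 kcal/mol, and that on path 1, -3.0 kcal/mol, are about the same.

Now let us walk each path to its saddle point, with the two forming bonds in view. We take the distances in turn. C4-C3 at the transition state of path 2, 2.84 Å, is longer than C2-C9, 2.43 Å. How far have those two bonds come? The bond orders are of Wiberg's kind, in the IAO basis, at B3LYP-D3(BJ)/def2-SVP. On that measure, at the transition state of path 2, C2-C9 and C4-C3 are about equally far along. We move across the board to the other pairing. C4-C9 at the transition state of path 1, 2.44 Å, is shorter than C2-C3, 2.51 Å.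

With both saddle points drawn, we put the two barriers side by side. The barrier in electronic energy above the separated molecules at ωB97M-V/def2-TZVP//B3LYP-D3(BJ)/def2-SVP in the gas phase of path 1 and that of path 2 lie 0.4 kcal/mol apart, which counts as about the same. On the board, then, path 2 and path 1 lie too close to name a winner.

Where do the two transition states part company? The mean share of their change in bond order that the two forming bonds have made at the transition state of path 1, 18%, is larger than that at the transition state of path 2, 7%. We look next at how evenly the two forming bonds move. The synchronicity at the transition state of path 1, 0.83, is larger than that at the transition state of path 2, 0.68. The position along the path is the next question. The transition state is early in both paths.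

We step from the saddle points to the end of each path, the two products on the board. The reaction energy in electronic energy between the separate, relaxed molecules of the two sides at ωB97M-V/def2-TZVP//B3LYP-D3(BJ)/def2-SVP in the gas phase on path 2, -78.3 kcal/mol, and that on path 1, -78.4 kcal/mol, are about the same. Last come the barriers at the level of the geometries. The barrier in electronic energy above the separated molecules at B3LYP-D3(BJ)/def2-SVP in the gas phase on path 2, -7.0 kcal/mol, and that on path 1, -6.5 kcal/mol, are about the same.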